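What can be read off the drawing before any energy is asked for? In `CC[N:5]=[N+:3]=[N-:7]` the nitrogen N5 carries an ethyl group, N3 sits in the middle with the formal positive charge, and N7 is the bare end with the formal negative charge. In `C[C:9](C)=[CH2:8]` the carbon C9 carries two methyl groups, while C8 is a plain methylene end. The product `CC[N:5]1[N:3]=[N:7][CH2:8][C:9]1(C)C` is a ring of five atoms. To get there N5-C9 forms and N7-C8 forms, and C9-C8 and N5-N3 each drop to a single bond.

How high should the climb be? The forecaster reasoned that neither partner has a strong donor or acceptor group, so the addition should be slow. It thought that the two methyl groups on C9 would make the alkene a somewhat better donor, but that they would also get in the way of the ethyl-bearing nitrogen. What should the step give back? The forecaster argued that two pi bonds would be traded for two sigma bonds, so energy should be released. It reasoned that a weak nitrogen-nitrogen single bond in the ring and the loss of the azide's own stabilisation would take some of that back, while the paired methyl groups might help ring closure a little.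

A number needs its convention stated, and here what follows is electronic energy at ωB97M-V/def2-TZVP on geometries from B3LYP-D3(BJ)/def2-SVP in the gas phase wherever nothing else is named, with each barrier counted from the separated molecules. For the saddle point, whose reacting atoms form a ring of five, the calculation finds a 21.1 kcal/mol barrier in electronic energy above the separated molecules at ωB97M-V/def2-TZVP//B3LYP-D3(BJ)/def2-SVP in the gas phase. The blind forecast of 23.0 kcal/mol for the barrier in electronic energy above the separated molecules at ωB97M-V/def2-TZVP//B3LYP-D3(BJ)/def2-SVP in the gas phase came out 1.9 kcal/mol too high, which counts as a hit. As to what the step returns: the blind forecast of -27.0 kcal/mol for the reaction energy in electronic energy between the separate, relaxed molecules of the two sides at ωB97M-V/def2-TZVP//B3LYP-D3(BJ)/def2-SVP in the gas phase came out 3.7 kcal/mol too high.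

From where else can the same saddle point be counted? The two partners form a complex, and from that zero the result is a 25.2 kcal/mol barrier in electronic energy above the complex of the two partners at ωB97M-V/def2-TZVP//B3LYP-D3(BJ)/def2-SVP in the gas phase. How far apart do the two zeros lie at the level of the geometry? There, counted from the complex of the two partners the barrier in electronic energy at B3LYP-D3(BJ)/def2-SVP in the gas phase is 5.2 kcal/mol higher than counted from the separated molecules. The depth of the complex is no sharp number here: in a double-zeta basis close partners borrow each other's basis functions, and that lowers both the complex and the transition state by a few kcal/mol against the separated molecules.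

What do other levels make of the same geometries? Side by side, on the geometries optimised at B3LYP-D3(BJ)/def2-SVP, the saddle point's and those of the minima on both sides, the barrier in electronic energy above the separated molecules in the gas phase comes to 14.6 kcal/mol at B3LYP-D3(BJ)/def2-SVP, 13.7 kcal/mol at B3LYP-D3(BJ)/6-31G(d), 18.3 kcal/mol at PBE0-D3(BJ)/def2-TZVP, 19.9 kcal/mol at ωB97X-D/6-311+G(d,p) and 21.1 kcal/mol at ωB97M-V/def2-TZVP. Against the geometry's own level, going from B3LYP-D3(BJ)/def2-SVP to B3LYP-D3(BJ)/6-31G(d)//B3LYP-D3(BJ)/def2-SVP, in electronic energy in the gas phase, moves the barrier, counted from the separated molecules, by 0.9 kcal/mol, which counts as about the same. Next, going from B3LYP-D3(BJ)/def2-SVP to PBE0-D3(BJ)/def2-TZVP//B3LYP-D3(BJ)/def2-SVP, in electronic energy in the gas phase, raises the barrier, counted from the separated molecules, by 3.7 kcal/mol. Finally, going from B3LYP-D3(BJ)/def2-SVP to ωB97X-D/6-311+G(d,p)//B3LYP-D3(BJ)/def2-SVP, in electronic energy in the gas phase, raises the barrier, counted from the separated molecules, by 5.3 kcal/mol.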